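What barrier does the step `CO[C:1]([CH:6]=[CH2:9])=[CH2:5].[CH2:3]=[S:7]>>CO[C:1]1=[CH:6][CH2:9][CH2:3][S:7][CH2:5]1` have, and what does it say for a next step of its class?

As drawn, from left to right, this step is a hetero-Diels-Alder reaction of a diene with a thiocarbonyl compound.

The methoxy group sits on C1 of the diene `[CH2:9]=[CH:6][C:1](=[CH2:5])OC`, and C1 is double-bonded to the methylene end C5. Next to C1 stands C6, which bears one hydrogen and is double-bonded to the other methylene end, C9. The other reactant, `[CH2:3]=[S:7]`, is thioformaldehyde: C3 bears two hydrogens, and S7 bears no further group. Two bonds form: C9-C3 forms between the diene end on C6 and the thiocarbonyl carbon, and C5-S7 forms between the diene end on C1 and sulfur. C1-C5 drops to a single bond, C9-C6 drops to a single bond, C3-S7 drops to a single bond, and C6-C1 rises to a double bond. New in the product `CO[C:1]1=[CH:6][CH2:9][CH2:3][S:7][CH2:5]1` is a six-membered ring, in which S7 is bonded to C3 and C5.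

Gas phase, electronic energies, barriers from the separated molecules; the geometries come from B3LYP-D3(BJ)/def2-SVP. At B3LYP-D3(BJ)/def2-SVP this step's barrier is 2.4 kcal/mol, at B3LYP-D3(BJ)/def2-TZVP 4.3 kcal/mol: a move by +1.9 kcal/mol. The moves of 148 steps computed alike in its class have the median +3.6 kcal/mol; the middle eight tenths reach from +2.6 kcal/mol to +4.5 kcal/mol: this step lies under the lower end of that span. The B3LYP-D3(BJ)/def2-TZVP barrier of a next step computed alike is estimated from its B3LYP-D3(BJ)/def2-SVP barrier by adding the class's median, and 1.0 kcal/mol is the allowance: no fewer than eight of ten counted steps lay within the allowance. Left as it stands, this step's 2.4 kcal/mol at B3LYP-D3(BJ)/def2-SVP lies 1.9 kcal/mol from its barrier at B3LYP-D3(BJ)/def2-TZVP; counting the median in, the sum is 6.0 kcal/mol, the distance 1.7 kcal/mol: outside the allowance. This step is not among the 148 steps counted.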